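`O=CC/[C:9]([CH2:6]C=O)=[O+:4]/[O-:5]>>O=CC/[C:9](=[CH:6]/C=O)[O:4][OH:5]` is the formyl member and `CC(=O)OCC/[C:9]([CH2:6]COC(C)=O)=[O+:4]/[O-:5]>>CC(=O)OCC/[C:9](=[CH:6]/COC(C)=O)[O:4][OH:5]` is the acetoxymethyl member. As drawn, from left to right, either reaction is a 1,4-shift of a hydrogen from the syn alkyl group of a carbonyl oxide to its end oxygen.

What stays the same in both: the reacting atoms. Each reactant is a carbonyl oxide, with C9 double-bonded to O4, the formal positive charge on O4 and the formal negative charge on the end oxygen, O5. C6 is a methylene carbon bonded to C9, and H6 is one of its two hydrogens. So the hydrogen hops from carbon to oxygen: H6-O5 forms and H6-C6 breaks. In the same step C6-C9 rises to a double bond and C9-O4 drops to a single bond, and the formal charges are gone.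

The one thing changed is the group on both arms of C9; on C6 it is right on the atom that loses H6. In the formyl member it's a formyl group, its carbonyl carbon bonded straight to C6. In the acetoxymethyl member it's an acetoxymethyl group: a methylene on C6, then an oxygen, then an acetyl group. Note for later: both reactants are symmetric as drawn. The other arm on C9 is a second methylene carrying the same group, and none of its bonds change.

Both products are vinyl hydroperoxides. C9 keeps O4, O5 now carries the former H6, and C6 holds its group and one hydrogen.

The zero of both barriers is the reactant at its lowest located minimum; the level B3LYP-D3(BJ)/def2-SVP and the gas phase hold for every barrier here; a gap is called only where it is larger than 1.0 kcal/mol; no structure is optimised anew for the other kind of energy: geometries and harmonic frequencies are those of B3LYP-D3(BJ)/def2-SVP; a zero-point-corrected energy holds the electronic energy and the zero-point energy of the harmonic vibrations.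

In electronic energy the barrier is 14.6 kcal/mol for the formyl member and 17.3 kcal/mol for the acetoxymethyl member: the two lie 2.7 kcal/mol apart, and the formyl member has the lower barrier.

The barriers in the zero-point-corrected energy are 12.0 kcal/mol for the formyl member and 14.4 kcal/mol for the acetoxymethyl member, a gap of 2.4 kcal/mol with the formyl member as the lower.

Going from electronic energy to the zero-point-corrected energy, the barrier of the formyl member moves by -2.6 kcal/mol, that of the acetoxymethyl member by -2.9 kcal/mol; the gap between the two, counted as the acetoxymethyl member's barrier less the formyl member's, changes from +2.7 kcal/mol to +2.4 kcal/mol, by 0.3 kcal/mol.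

Across 82 counted pairs of 38 reactions in this class, 2.7 kcal/mol is the median size of a barrier's move and 0.2 kcal/mol that of a gap's; eight of ten gaps move by 0.4 kcal/mol or less; counted over the 54 pairs whose gap is called in electronic energy: the same order in the zero-point-corrected energy in 52, the other order in none, too close to call in 2; this pair is among those counted.

As for a further pair of this class, the gap in the zero-point-corrected energy is usually found within 0.4 kcal/mol of the gap in electronic energy; a single barrier is another matter: its median move, 2.7 kcal/mol, is at least twice the gap's, 0.2 kcal/mol; these numbers leave aside how near the harmonic treatment comes to the truth.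

This pair's gap moves by 0.3 kcal/mol, within the 0.4 kcal/mol that eight of ten keep; the pair's order holds: the formyl member has the lower barrier in electronic energy and in the zero-point-corrected energy.

How often such an estimate holds was counted on some computed cases of the class; for further cases it may hold less often.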